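Bonds to account for in `[BH3-:6][NH3+:1].N#Cc1ccc([C:9](C(F)(F)F)=[O:2])cc1>>[BH2:6][NH2:1].N#Cc1ccc([C@H:9](C(F)(F)F)[OH:2])cc1`: H1-O2 and H6-C9 form, H1-N1 and B6-H6 break. C9-O2 drops to a single bond. That makes two bonds formed and two broken, and all four of them involve a hydrogen.

Start with the left side. Ammonia borane is drawn with B6 bonded to N1, three hydrogens on boron, three on nitrogen, a formal minus on B6 and a formal plus on N1. H6 is one of the boron hydrogens and H1 one of the nitrogen hydrogens, so the two hydrogens that travel are attached to neighbouring atoms.

The other partner is a ketone. C9 is the carbonyl carbon, double-bonded to O2, and it carries two groups: a trifluoromethyl group and a six-membered benzene ring with a cyano group at the para position. Neither C9 nor O2 has a hydrogen as drawn.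

Now follow the hydrogens. H6 goes from B6 to C9, and H1 goes from N1 to O2. C9 and O2 are the two ends of one carbonyl group, and B6 and N1 are the two ends of one boron-nitrogen bond, so each partner gives or takes its pair of hydrogens across a single connection.

On the right, C9 is a stereocentre carrying the former H6, O2, the trifluoromethyl group and the ring, drawn as one configuration, and O2 carries the former H1, so the ketone has become a secondary alcohol. The boron partner ends up as aminoborane, with two hydrogens on B6, two on N1 and no formal charge on either atom. No bond of the cyano group, the trifluoromethyl group or the ring stands among the changes. This is one step, so one saddle point stands between the two partners and the two products.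

No structure was relaxed in a solvent: each number there rests on single points at the gas-phase geometries and is set against the gas phase; energies are electronic, at B3LYP-D3(BJ)/def2-SVP, the barrier counted from the complex of the two partners; 0.5 kcal/mol or less counts as about the same. The calculation finds a barrier of 6.2 kcal/mol in the gas phase. The conductor-like model raises the barrier by 2.0 kcal/mol in acetonitrile and raises it by 1.1 kcal/mol in toluene. SMD raises the barrier by 3.5 kcal/mol in acetonitrile and raises it by 1.5 kcal/mol in toluene. For acetonitrile SMD leaves the barrier 1.5 kcal/mol above the conductor-like model's, the larger of the two gaps between the models. Charges are IAO charges.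

The named atoms are B6 and N1 of ammonia borane, H6 on B6, H1 on N1, and C9 and O2 of the carbonyl group; at them H1-N1 and B6-H6 break, H1-O2 and H6-C9 form, and C9-O2 drops to a single bond. The named atoms bear 0.11 e less charge, whatever its sign, at the transition state than at the reactant end of the path. In every 100 steps computed alike whose named atoms bear over 0.10 e less charge, signs aside, at the transition state, acetonitrile in the conductor-like model lowers the barrier in 31, raises it in 34 and leaves it about the same in 35: this step belongs to the 34 with the higher barrier; in SMD acetonitrile raises this step's barrier.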